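`c1(-c2nc3ccc(cc3n2O)[N+]([O-])=O)cc([c:7]([NH:3][C:2](=[O:4])/[CH:6]=C/c2ccc(F)cc2)[cH:1]c1)F`

We begin with the rings: a benzimidazole carrying a nitro group on its benzene part and a hydroxyl on one ring nitrogen, joined directly through the carbon between its nitrogens to a fluorinated benzene ring, which holds N3 at C7, while N3 runs through C2 and the alkene carbon C6 to a further fluorinated benzene ring: `c1(-c2nc3ccc(cc3n2O)[N+]([O-])=O)cc([c:7]([NH:3][C:2](=[O:4])/[CH:6]=C/c2ccc(F)cc2)[cH:1]c1)F`. On this board the moving part is C2-N3. No bond forms or breaks: this is a turn about the bond from carbon to nitrogen in an N-aryl amide. We keep our eyes on O4 at C2 and on H3 and C7 at N3. The coordinates and energies were obtained with OrbMol v2, a neural network potential. The side of O4 is held by H3 in the form it leaves and by C7 in the form it reaches.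

The forecaster, shown only the drawing and the motion, read the start as the less favoured cis amide, with H3 on the carbonyl side and the aryl ring forced to twist away from the alkene hydrogen on C6. In the end form the forecaster saw the usual trans arrangement, with the ring lying nearly flat, an aromatic hydrogen touching O4 on one side and H3 touching the ortho fluorine on the other. That picture called for a downhill step, steeper than in a plain anilide. For the barrier the forecaster reasoned that the overlap of the nitrogen lone pair with the carbonyl had to break, and took the cost in a simple secondary alkyl amide as the reference. The aryl ring already shared that lone pair and, being electron-poor and fluorinated, could accept it once freed at the saddle, while the vinyl arm weakened the carbonyl's demand on nitrogen. Both effects cut the barrier, and counting from the higher cis start cut it further. At the saddle the forecaster pictured C2-N3 losing its partial double bond and stretching toward a single bond, with nitrogen somewhat pyramidal.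

We turn to the calculation and begin with the axis. C2-N3 passes from 1.38 Å in the form it leaves to 1.45 Å in the transition state and to 1.38 Å in the form it reaches. At the transition state the torsion O4-C2-N3-H3 comes to 69°; it is about 10° in the form it leaves and about 180° in the form it reaches. At the transition state the torsion O4-C2-N3-C7 comes to -64°; it is about -165° in the form it leaves and about 0° in the form it reaches. At the transition state both groups on N3 lean toward O4, one on each face of the carbonyl plane. In the form it leaves the sum of the three bond angles at N3 is 360°, at the saddle point about 340°, in the form it reaches 360°. The group joined through N3-C7 turns as well: the departure from flat about N3-C7 goes from about 35° in the form it leaves to about 30° at the saddle and to about 0° in the form it reaches. At the transition state C2-C6 comes to 1.47 Å; it is 1.48 Å in the form it leaves and 1.49 Å in the form it reaches. Only one of the two paths over the top was calculated. We move on to the energies.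

Energies are gas-phase electronic energy, counted from the first minimum. The rotation meets a barrier of 11.0 kcal/mol. The path was followed from one initial conformer. Counted from the start, the final form is 4.0 kcal/mol lower. We also read off 15.0 kcal/mol for the reverse step. The potential was trained to match ωB97M-V in def2-TZVPD. We set the forecast beside these results, one item at a time.

On the barrier the forecaster said 12.0 kcal/mol, which is 1.0 kcal/mol too high. For end minus start the forecast stood at -4.5 kcal/mol, 0.5 kcal/mol too low. For the axis at the saddle point the guess was 1.43 Å, 0.02 Å too short.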